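Start with the drawing: `CC/[CH:4]=[N+:9](/C)[O-:8].C=CC[CH:7]=[CH2:1]>>C=CC[C@@H:7]1[C@H:4](CC)[N:9](C)[O:8][CH2:1]1`. On the left, C4 is double-bonded to N9 and carries an ethyl group and one hydrogen. N9 carries a methyl group, the positive charge and O8, and O8 bears the negative charge. In the other molecule, C1 is a bare methylene end of the double bond and C7 carries an allyl chain, so the second double bond stands one methylene away from C7.

The step drawn here, read from left to right, is a 1,3-dipolar cycloaddition of a nitrone to an alkene.

C4-C7 forms and O8-C1 forms, while C4-N9 drops to a single bond and C7-C1 drops to a single bond. The product has a five-membered ring of C1, C7, C4, N9 and O8, with the ethyl group on C4, the methyl group on N9 and the allyl chain on C7.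

From these structures the forecaster judged all the groups to be simple alkyls. It reasoned that neither partner would be activated. It expected a barrier typical of an unactivated pair, somewhat above that of the parent reaction. The forecaster reasoned that alkyl groups on both partners would add some repulsion in the forming bonds. For the whole step the forecaster reasoned that two new sigma bonds would replace one carbon-carbon pi bond and the pi bond between nitrogen and carbon. The step should then be strongly downhill, and the alkyl groups and the new ring should trim that a little.

Now to the calculation. What follows is electronic energy at ωB97M-V/def2-TZVP on geometries from B3LYP-D3(BJ)/def2-SVP in the gas phase, with each barrier counted from the separated molecules, wherever nothing else is named. The saddle point found is the exo one, and the reacting atoms form a ring of five atoms. For the height of the climb, the calculation arrives at a barrier that comes to 16.9 kcal/mol above the separated molecules, in electronic energy at ωB97M-V/def2-TZVP//B3LYP-D3(BJ)/def2-SVP in the gas phase. The blind forecast of 16.5 kcal/mol for the barrier in electronic energy above the separated molecules at ωB97M-V/def2-TZVP//B3LYP-D3(BJ)/def2-SVP in the gas phase proved 0.4 kcal/mol too low, which counts as a hit.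

What does the same saddle point give at other levels? One set of structures, the saddle point and the minima on both sides as optimised at B3LYP-D3(BJ)/def2-SVP, gives a barrier in electronic energy above the separated molecules in the gas phase of 11.6 kcal/mol at B3LYP-D3(BJ)/def2-SVP, 10.4 kcal/mol at PBE0-D3(BJ)/def2-SVP, 16.7 kcal/mol at ωB97X-D/6-311+G(d,p) and 16.9 kcal/mol at ωB97M-V/def2-TZVP. Two of those levels can be set beside the geometry's own. Going from B3LYP-D3(BJ)/def2-SVP to PBE0-D3(BJ)/def2-SVP//B3LYP-D3(BJ)/def2-SVP, in electronic energy in the gas phase, lowers the barrier, counted from the separated molecules, by 1.2 kcal/mol. In the same way, going from B3LYP-D3(BJ)/def2-SVP to ωB97X-D/6-311+G(d,p)//B3LYP-D3(BJ)/def2-SVP, in electronic energy in the gas phase, raises the barrier, counted from the separated molecules, by 5.1 kcal/mol.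

What about a surrounding medium? Going from the gas phase to a conductor-like polarizable continuum model of acetonitrile at B3LYP-D3(BJ)/def2-SVP, in electronic energy, raises the barrier, counted from the separated molecules, by 2.6 kcal/mol. Next, going from the gas phase to the SMD (solvation model based on density) continuum model of acetonitrile at B3LYP-D3(BJ)/def2-SVP, in electronic energy, raises the barrier, counted from the separated molecules, by 2.3 kcal/mol. Then, going from the gas phase to a conductor-like polarizable continuum model of toluene at B3LYP-D3(BJ)/def2-SVP, in electronic energy, raises the barrier, counted from the separated molecules, by 1.4 kcal/mol. Finally, going from the gas phase to the SMD (solvation model based on density) continuum model of toluene at B3LYP-D3(BJ)/def2-SVP, in electronic energy, raises the barrier, counted from the separated molecules, by 1.8 kcal/mol.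

Where does the step lead? The path has a reaction energy of -25.2 kcal/mol between the minima at the two ends of the path, in electronic energy at ωB97M-V/def2-TZVP//B3LYP-D3(BJ)/def2-SVP in the gas phase. The same path has a reaction energy of -19.5 kcal/mol between the minima at the two ends of the path, in electronic energy at B3LYP-D3(BJ)/def2-SVP in the gas phase. The two sides have a reaction energy of -30.8 kcal/mol between the separate, relaxed molecules of the two sides, in electronic energy at ωB97M-V/def2-TZVP//B3LYP-D3(BJ)/def2-SVP in the gas phase. The blind forecast of -31.0 kcal/mol for the reaction energy in electronic energy between the separate, relaxed molecules of the two sides at ωB97M-V/def2-TZVP//B3LYP-D3(BJ)/def2-SVP in the gas phase proved 0.2 kcal/mol too low, which counts as a hit.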